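At the reactant end of the path, before any bond has started to change, the molecule is `FC(F)(F)c1nnn(C2OCCO2)n1`, a tetrazole with one substituent on carbon and one on nitrogen. Drawn with labels on the reacting atoms, the reaction is `FC(F)(F)[c:9]1[n:7][n:5][n:4](C2OCCO2)[n:3]1>>FC(F)(F)[C:9]#[N+:3][N-:4]C1OCCO1.[N:7]#[N:5]`. As drawn, from left to right, this step is a loss of dinitrogen from a 2,5-disubstituted tetrazole to a nitrile imine.

What does the reactant hold in its ring? The tetrazole is a five-membered ring of one carbon and four nitrogens. Going round it from the carbon, the atoms run C9, N7, N5, N4, N3, and N3 is bonded back to C9. As drawn, the reactant carries no formal charges.

Which groups sit on the reacting atoms, and which sit next to them? C9 bears a trifluoromethyl group, with three fluorines on a single carbon. N4 bears a dioxolanyl group, joined through the carbon that stands between its two oxygens. That group is a five-membered ring of two oxygens and three carbons. N3 stands between the two substituted atoms and is bonded to both of them. N5 and N7 bear no substituent, and N5 is the neighbour of N4, N7 the neighbour of C9.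

Which bonds break, and which form? Two ring bonds break: C9-N7 and N4-N5. No new bond forms as drawn. These two cuts lift N5 and N7 out of the ring as one unit, and the two atoms stay bonded to each other. On the product side, N5-N7 is the triple bond of dinitrogen, `N#N`.

What remains of the ring? The atoms C9, N3 and N4 remain as an open chain, `FC(F)(F)[C:9]#[N+:3][N-:4]C1OCCO1`. C9-N3 is drawn there as a triple bond. N3 carries a formal positive charge and N4 a formal negative charge. The trifluoromethyl group and the dioxolanyl group now stand at the two ends of this chain. One molecule goes in, and two come out.

Where between these two ends does the saddle point stand?

How far a bond has come means the share that it has made of its change in Wiberg bond order between the path's two ends; energies are electronic, at B3LYP-D3(BJ)/def2-SVP, in the gas phase, counted from the minimum at the reactant end of the path. This step's barrier is 42.7 kcal/mol and its reaction energy +20.4 kcal/mol. The saddle point has C9-N7 at 1.78 Å (bond order 0.52) and N4-N5 at 2.29 Å (bond order 0.26). There the two breaking bonds have come 71% of their way on the mean; in its class, 74 steps computed alike, the median is 68% and eight of ten lie between 67% and 71%: this step lies at the upper edge of that span, within a point of its end. Up to a reaction energy of +20.4 kcal/mol, their median, these steps make up the less uphill half, with saddle points at a median of 68%; the other half at 69%: within a point of each other: in this class the two halves do not part; this step is of the less uphill half. From class to class: of the 87 classes computed alike, the third whose median reaction energies are the most downhill (-107.9 kcal/mol to -31.5 kcal/mol) has its classes' saddle points at a median of 27%, the middle third 39%, the third at the uphill end (-9.5 kcal/mol to +39.7 kcal/mol) 51%; this step's class, at +20.4 kcal/mol, is of the last third; for related steps textbooks know this direction, the more downhill the earlier the saddle point, as the Hammond postulate. In this step's class the bonds have come within 3 points of the class's median in eight of ten or more of the steps: so much to allow for on a next step of the class.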